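`CC[C@H:9](C[Si](C)(C)C)[C:5](=O)[N:6]=[N+:4]=[N-:3]`

Start with what is drawn around the reacting atoms. The carbon C9 carries one hydrogen, an ethyl group and a trimethylsilylmethyl group, and its fourth bond goes to the carbonyl carbon C5. In the silicon side chain a methylene group stands between C9 and the silicon, and the silicon holds three methyl groups. C5 has its carbonyl oxygen and, on its other side, the azide chain: N6 is bonded to C5, N4 is the central nitrogen with the formal positive charge, and N3 is the end nitrogen with the formal negative charge. The starting material, `CC[C@H](C[Si](C)(C)C)C(=O)N=[N+]=[N-]`, is an acyl azide with a branched alkyl group on the carbonyl carbon; with its labels it reads `CC[C@H:9](C[Si](C)(C)C)[C:5](=O)[N:6]=[N+:4]=[N-:3]`. Written out in full, the step is `CC[C@H:9](C[Si](C)(C)C)[C:5](=O)[N:6]=[N+:4]=[N-:3]>>CC[C@H:9](C[Si](C)(C)C)[N:6]=[C:5]=O.[N:4]#[N:3]`. The alkyl carbon C9 changes partners from carbon to nitrogen: C9-C5 breaks, a new bond C9-N6 forms, and N6-N4 breaks, all in the same step. C5-N6 rises to a double bond, and N4-N3 rises to a triple bond. Two molecules come out of this. One is the isocyanate `CC[C@H:9](C[Si](C)(C)C)[N:6]=[C:5]=O`, in which N6 stands between C9 and C5, and C5 keeps its oxygen and has N6 as its other neighbour. The other is nitrogen gas, `[N:4]#[N:3]`, made up of N4 and N3. The hydrogen, the ethyl group and the trimethylsilylmethyl group all stay on C9 in the isocyanate. As drawn, C9 keeps its handedness, with N6 taking the place that C5 held.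

This reaction's class has a card, which rests on 34 reactions of our own computing; each is, as drawn, a Curtius rearrangement, and has a path that joins its two ends; all of them start from an acyl azide in which a secondary carbon shifts (Curtius); the same holds of this reaction, which is not one of them. Energies are electronic energies at ωB97M-V/def2-TZVP//B3LYP-D3(BJ)/def2-SVP in the gas phase; a barrier counts from the minimum at the reactant end of the path. The card's barriers have a median of 26.5 kcal/mol, which is the card's estimate for this reaction; eight of ten lie between 25.7 kcal/mol and 29.6 kcal/mol. The card's test on itself: each member is left out in turn and given the median of the others; the mean absolute error is 1.1 kcal/mol, and 79% of the estimates lie within two kcal/mol. Computed for this reaction itself, the barrier is 25.9 kcal/mol. Against the card's middle eight tenths this barrier lies inside the span. The estimate came out 0.6 kcal/mol too high, a miss about as large as the card's mean error of 1.1 kcal/mol. At the saddle point, C9-N6: between 2.19 Å and 2.26 Å in eight of ten of the card's reactions, 2.20 Å in their median, which is the estimate, 2.21 Å in the calculation, 0.01 Å apart; C9-C5: between 1.60 Å and 1.64 Å in eight of ten of the card's reactions, 1.60 Å in their median, which is the estimate, 1.60 Å in the calculation, 0.00 Å apart; N6-N4: between 1.75 Å and 1.81 Å in eight of ten of the card's reactions, 1.79 Å in their median, which is the estimate, 1.77 Å in the calculation, 0.02 Å apart. Judged by how far the bond changes have come, the transition state is early.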